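How far along its path does the saddle point lie when this nitrile sulfide meets this alkyne, and does the step go with its class?

Let us begin at the reactant end of the path, before any bond has started to change, and take the molecules as they are drawn. The reaction is `COC(=O)C[C:3]#[N+:6][S-:1].CC(=O)[C:7]#[CH:2]>>COC(=O)C[c:3]1[n:6][s:1][cH:2][c:7]1C(C)=O`. As drawn, from left to right, this step is a 1,3-dipolar cycloaddition of a nitrile sulfide to an alkyne.

Take the nitrile sulfide `COC(=O)C[C:3]#[N+:6][S-:1]` and walk along its reacting chain, which runs C3, N6, S1. C3 is joined to N6 by a triple bond, and N6 is joined to S1 by a single bond. N6 carries the formal positive charge and S1 the formal negative charge. C3 and S1 are the two ends of this chain, and these are the atoms that meet the alkyne. S1 bears no other group, and neither does N6. C3 bears a methylene group, and that methylene group bears a methyl ester, so one carbon separates C3 from the carbonyl carbon of the ester.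

Now the alkyne `[CH:2]#[C:7]C(C)=O`. Its reacting atoms are C7 and C2, joined by the triple bond. C2 is the terminal carbon and bears one hydrogen. C7 bears an acetyl group, so a ketone carbonyl stands directly on this reacting atom.

The labels tell us how the two molecules join. C3 meets C7, which links the carbon with the methylene group to the carbon with the acetyl group. S1 meets C2, which links the sulfur to the carbon with the hydrogen. Two bonds form, the new bonds C3-C7 and S1-C2, and no bond breaks as drawn. C3-N6 and C7-C2 stay in place, but their bond orders go down from the triple bonds of the reactants.

The product is `COC(=O)C[c:3]1[n:6][s:1][cH:2][c:7]1C(C)=O`, a five-membered ring of three carbons, one nitrogen and one sulfur. Going round it, the atoms run C3, N6, S1, C2, C7 and back to C3. The formal charges on N6 and S1 are gone. The methylene group with its ester stays on C3, the acetyl group stays on C7, and the hydrogen stays on C2.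

At B3LYP-D3(BJ)/def2-SVP in the gas phase: electronic energies, counted from the complex of the two partners; a bond's progress is the share made of its change in Wiberg bond order between the path's two ends. 9.9 kcal/mol up to the saddle point, -77.4 kcal/mol from end to end of the path. The saddle point in numbers: C3-C7 2.39 Å (bond order 0.19) and S1-C2 2.61 Å (bond order 0.28). At the saddle point the two forming bonds have come 19% of their way on the mean; its class, 205 steps computed alike, has a median of 18%, with eight of ten from 16% to 20%: this step lies at the upper edge of that span, within a point of its end. Of these steps the half with a reaction energy of -75.4 kcal/mol or under has its saddle points at a median of 17%, the other half at 19%: in this class the bonds have come less far at the saddle points of the more downhill steps; this step is of the more downhill half. Three classes, computed alike and ordered by their median reaction energies, each with that median and, behind it, the median of how far the bonds have come at its saddle points: this step's class, 205 steps: -75.4 kcal/mol, 18%; a 1,3-dipolar cycloaddition of a sulfine (a thiocarbonyl oxide) to an alkene, 299 steps: -30.6 kcal/mol, 37%; an electrocyclic ring opening of a cyclobutenone to a vinylketene, 632 steps: -1.5 kcal/mol, 59%. Within 2 points of the median of this step's class: there lie eight of ten or more of its steps, and so much a next step of the class has to allow for; less far the more downhill that next step is. For steps of this kind the more reliable ωB97M-V/def2-TZVP puts the reaction energy about 8 kcal/mol lower than B3LYP-D3(BJ)/def2-SVP does, which would make it about -85 kcal/mol for this step. At ωB97M-V/def2-TZVP the median reaction energy for this step's class would be about -83 kcal/mol in place of -75.4 kcal/mol. At ωB97M-V/def2-TZVP the median reaction energy for the 1,3-dipolar cycloaddition of a sulfine to an alkene would be about -27 kcal/mol in place of -30.6 kcal/mol.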